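Start at the reactant end of the path, with both molecules as drawn and every bond in its place: `C[C:9](C)=[S+:6][O-:4].FC(F)(F)[C:2]1=[CH:8]CCC1>>C[C:9]1(C)[S:6][O:4][C@:2]2(C(F)(F)F)CCC[C@H:8]12`. As drawn, from left to right, this step is a 1,3-dipolar cycloaddition of a sulfine (a thiocarbonyl oxide) to an alkene. A drawing is a claim about two ends and nothing between them, so check it atom by atom.

In `C[C:9](C)=[S+:6][O-:4]`, C9 carries two methyl groups and a double bond to S6; S6 bears the formal positive charge and O4 the formal negative one. In `FC(F)(F)[C:2]1=[CH:8]CCC1`, a five-membered carbon ring holds the double bond C8-C2; C2 carries the trifluoromethyl group and C8 carries one hydrogen. Now read the other side, `C[C:9]1(C)[S:6][O:4][C@:2]2(C(F)(F)F)CCC[C@H:8]12`. Two bonds form, C9-C8 and O4-C2. C9-S6 drops to a single bond, and C8-C2 drops to a single bond. The formal charges on S6 and O4 are gone. A new five-membered ring runs through C9, S6, O4, C2 and C8, and it shares C2 and C8 with the old carbon ring. The pairing is drawn as well: C9 goes to C8 and O4 goes to C2, so the trifluoromethyl group ends up on the carbon bonded to oxygen. C8 keeps its hydrogen, and C2 and C8 are both drawn as stereocentres.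

The drawing is silent on the way between, and for that the calculation must speak. Its terms need fixing now. Energies are given in electronic energy at B3LYP-D3(BJ)/def2-SVP in the gas phase, unless something else is named, and a barrier is counted from the complex of the two partners. Bond orders are Wiberg bond orders in the IAO basis.

Take C9 and C8 across one gap, O4 and C2 across the other: how far apart are they on the climb? At 26% of the stretch of the path in which the bonds change the electronic energy at B3LYP-D3(BJ)/def2-SVP in the gas phase is 17.9 kcal/mol above the complex of the two partners, with C9-C8 at 2.47 Å (bond order 0.17), O4-C2 at 2.32 Å (0.15).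

Where does the transition state lie? The transition state lies at 45% of the stretch of the path in which the bonds change, and judged by how far the bond changes have come, the transition state is early.

How high does the energy stand at that transition state? The calculation gives a barrier in electronic energy above the complex of the two partners at B3LYP-D3(BJ)/def2-SVP in the gas phase that comes to 21.0 kcal/mol. Beside it stands a barrier in electronic energy above the complex of the two partners at ωB97M-V/def2-TZVP//B3LYP-D3(BJ)/def2-SVP in the gas phase that comes to 29.2 kcal/mol. The path has a single stage.

How long are C9-C8 and O4-C2 further along, and what is the energy there? At 77% of the stretch of the path in which the bonds change the electronic energy at B3LYP-D3(BJ)/def2-SVP in the gas phase is 4.8 kcal/mol above the complex of the two partners, with C9-C8 at 1.88 Å (bond order 0.80), O4-C2 at 1.82 Å (0.71). At 77% of that stretch the path is not yet at its end: the energy there lies 34.8 kcal/mol above the minimum at the product end of the path. The calculation gives a reaction energy of -30.0 kcal/mol in electronic energy between the minima at the two ends of the path at B3LYP-D3(BJ)/def2-SVP in the gas phase. Oxidised sulfur needs a larger basis than def2-SVP. B3LYP-D3(BJ)/def2-SVP puts this step's reaction energy too low: on the same geometries ωB97M-V/def2-TZVP gives -26.6 kcal/mol.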